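Let us start with what is drawn. In `C1CO[B:9]([CH2:6][CH:4]=[CH2:7])O1` the boron B9 sits in a five-membered ring between two oxygens and carries an allyl chain through the methylene C6. C4 is the middle carbon of that chain and C7 is its open methylene end. The partner `C[CH:3]=[O:5]` has a carbonyl carbon C3 that bears one methyl group and one hydrogen, with O5 beside it. To reach `C[C@@H:3]([CH2:7][CH:4]=[CH2:6])[O:5][B:9]1OCCO1`, C7-C3 forms, B9-O5 forms and C6-B9 breaks. C4-C6 rises to a double bond, C7-C4 drops to a single bond, and O5-C3 drops to a single bond. The reacting atoms make a ring of six at the saddle point, and on this path it is a boat.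

What would one say before any number? The forecaster reasoned that the two ring oxygens feed the empty orbital on boron, so that boron should bind the carbonyl oxygen only moderately well. It thought the aldehyde an open and reactive partner. The forecaster expected the boat to be less comfortable than a chair, so the barrier should come out above a chair's. For the reaction energy, the forecaster argued that a weak bond to boron and a carbonyl double bond would be traded for a strong boron-oxygen bond and a new carbon-carbon bond.

Now we need energies, and a convention for them: what follows is electronic energy at ωB97M-V/def2-TZVP on geometries from B3LYP-D3(BJ)/def2-SVP in the gas phase wherever nothing else is named, with each barrier counted from the separated molecules. For this saddle point the calculation finds an 11.7 kcal/mol barrier in electronic energy above the separated molecules at ωB97M-V/def2-TZVP//B3LYP-D3(BJ)/def2-SVP in the gas phase. On that height, the blind forecast of 22.0 kcal/mol for the barrier in electronic energy above the separated molecules at ωB97M-V/def2-TZVP//B3LYP-D3(BJ)/def2-SVP in the gas phase came out 10.3 kcal/mol too high. Across the whole step we have a reaction energy in electronic energy between the separate, relaxed molecules of the two sides at ωB97M-V/def2-TZVP//B3LYP-D3(BJ)/def2-SVP in the gas phase that comes to -41.6 kcal/mol. The blind forecast of -23.0 kcal/mol for the reaction energy in electronic energy between the separate, relaxed molecules of the two sides at ωB97M-V/def2-TZVP//B3LYP-D3(BJ)/def2-SVP in the gas phase came out 18.6 kcal/mol too high.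

Next we ask from where we count. The two partners form a complex on the way in, and from it the same saddle point stands as an 18.3 kcal/mol barrier in electronic energy above the complex of the two partners at ωB97M-V/def2-TZVP//B3LYP-D3(BJ)/def2-SVP in the gas phase.

Then the level, on unchanged geometries: with the saddle point and the minima on both sides kept as optimised at B3LYP-D3(BJ)/def2-SVP, the barrier in electronic energy above the separated molecules in the gas phase comes to 5.7 kcal/mol at B3LYP-D3(BJ)/def2-SVP, 9.0 kcal/mol at M06-2X/def2-TZVP, 2.8 kcal/mol at PBE0-D3(BJ)/def2-SVP, 9.2 kcal/mol at ωB97X-D/def2-SVP and 11.7 kcal/mol at ωB97M-V/def2-TZVP. Taking the shifts one at a time, set against B3LYP-D3(BJ)/def2-SVP, PBE0-D3(BJ)/def2-SVP//B3LYP-D3(BJ)/def2-SVP lowers the barrier, counted from the separated molecules, by 2.9 kcal/mol, both in electronic energy in the gas phase. In the other direction, set against B3LYP-D3(BJ)/def2-SVP, M06-2X/def2-TZVP//B3LYP-D3(BJ)/def2-SVP raises the barrier, counted from the separated molecules, by 3.3 kcal/mol, both in electronic energy in the gas phase. Finally, set against B3LYP-D3(BJ)/def2-SVP, ωB97X-D/def2-SVP//B3LYP-D3(BJ)/def2-SVP raises the barrier, counted from the separated molecules, by 3.4 kcal/mol, both in electronic energy in the gas phase.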